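Which bonds form and which break in this step? The drawing answers that at once, and it is worth reading slowly: `[CuH:1]<-1<-2(<-[P](C)(CCC[P]2(C)C)C)<-[CH:2](=[CH2:3]1)[C@@]1(CC[C@H]2C(=CC[C@H]([C@]2(C)O1)C)C)C>>[Cu:1]<-1(<-[P](C)(C)CCC[P]1(C)C)[CH2:3][CH2:2][C@@]1(CC[C@@H]2[C@@](O1)([C@@H](CC=C2C)C)C)C`. As drawn, C2-H1 forms, and Cu1-H1 and Cu1-C2 break. The step is the shift of a hydride from copper to the inner carbon of a bound alkene. Now look at what sits on the metal at the start. Cu1 carries H1 as a hydride and holds the alkene C2-C3 side-on. C3 is the end carbon of that alkene, while C2 bears a fused ring system with an ether oxygen and several methyl groups. The ligands on Cu1 at the start include bis(dimethylphosphino)propane. Both phosphorus atoms stay on Cu1 from start to end. All three points were treated as singlets. Two questions remain open in the drawing. Which way round does the hydride add to the alkene? The drawing fixed the direction of addition, the calculation did not choose it, and the direction that puts Cu1 on C2 is not part of this account. The fused ring system also carries an alkene of its own, and does the hydride take another group before it reaches C2? Whether the hydride would take another group of the molecule first was not examined. The energies and coordinates were produced by the neural network potential OrbMol v2; the potential was trained to reproduce ωB97M-V/def2-TZVPD, and geometries and energies carry a correction from a small network, which learned at that level from related steps but from none that leave copper on the end carbon. With that in hand, follow the shape from point to point, beginning with the atom in motion. Cu1-H1 is 1.59 Å in the reactant form and 1.62 Å at the saddle point. At the transition state C2-H1 measures 1.64 Å. Next comes the metal and its inner carbon. In the reactant form Cu1-C2 is 2.20 Å, at the saddle point 2.13 Å. Then check the alkene itself. C2-C3 is 1.36 Å in the reactant form and 1.42 Å in the transition state. In the product form Cu1 is bonded to C3 by a single bond, and C2 is a methylene group bearing the ring system. Bond lengths at the end are not given, as too few were checked. Last, the energies. Barriers count from the first minimum, in gas-phase electronic energy. The step takes a climb of 11.5 kcal/mol to the saddle point. One starting conformer underlies the barrier. The end lies 10.3 kcal/mol below the start. Electronic energies contain no zero-point energy, and a hydrogen moves in this step.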